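`C1CC1[N+:9](=[CH2:1])[O-:8].[CH2:6]=[S:2]`

Two bonds have to be made, C1-S2 and O8-C6, and two double bonds, C1-N9 and S2-C6, have to drop to single bonds in the reaction `C1CC1[N+:9](=[CH2:1])[O-:8].[CH2:6]=[S:2]>>C1CC1[N:9]1[CH2:1][S:2][CH2:6][O:8]1`. As drawn, from left to right, this step is a 1,3-dipolar cycloaddition of a nitrone to a thiocarbonyl group. The nitrone `[CH2:1]=[N+:9]([O-:8])C1CC1` has C1 as a methylene end, double-bonded to N9; N9 carries the formal positive charge and a cyclopropyl group, and O8, its single-bonded neighbour, carries the formal negative charge. The partner `[CH2:6]=[S:2]` is thioformaldehyde: C6, another methylene end, is double-bonded to S2, which carries no further substituent. The product `[CH2:6]1[O:8][N:9](C2CC2)[CH2:1][S:2]1` is a neutral, saturated five-membered ring holding N9, C1, S2, C6 and O8, with the cyclopropyl group on N9 as its only substituent; neither formal charge remains. Reaction energies are differences between the separate, relaxed molecules of the two sides; the comparison is of electronic energies in the gas phase; the geometries come from B3LYP-D3(BJ)/def2-SVP and stay the same at both levels. This step's reaction energy reads -32.7 kcal/mol at B3LYP-D3(BJ)/def2-SVP and -29.2 kcal/mol at B3LYP-D3(BJ)/def2-TZVP: a shift of +3.5 kcal/mol. In this class, with 48 steps counted, the shift has a median of +5.4 kcal/mol, eight of ten from +4.3 kcal/mol to +6.8 kcal/mol; this step, one of those counted, lies under that span. With a further step of this class in hand, add 5.4 kcal/mol to its reaction energy at B3LYP-D3(BJ)/def2-SVP to estimate the one at B3LYP-D3(BJ)/def2-TZVP, with a margin of 1.4 kcal/mol (how far that span reaches from its median); the margin is on the shift between the two levels alone, not on how accurate either level is. Worked on this step, -32.7 kcal/mol plus 5.4 kcal/mol makes -27.3 kcal/mol; at B3LYP-D3(BJ)/def2-TZVP the calculation gives -29.2 kcal/mol, 1.9 kcal/mol away, outside the margin; if the 5.4 kcal/mol is left out, the gap comes to 3.5 kcal/mol.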